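I start with the drawing. The pyrone is `O=c1o[cH:2][cH:5][c:7](-c2ccccc2)[cH:3]1`. C2 sits next to the ring oxygen. C3 sits next to the carbonyl carbon. C7 carries the phenyl group and stands between C3 and C5. The alkyne partner with the trifluoromethyl group is `FC(F)(F)[C:8]#[CH:1]`. C1 is its terminal carbon and carries a hydrogen. C8 carries the trifluoromethyl group, and that is the position that varies. The other partners are `C#CCl`, `C#C`, `C#COC` and `C#CCO`.

I write out one member in full: `O=c1o[cH:2][cH:5][c:7](-c2ccccc2)[cH:3]1.FC(F)(F)[C:8]#[CH:1]>>O=C1O[C@H:2]2[CH:5]=[C:7](c3ccccc3)[C@@H:3]1[CH:1]=[C:8]2C(F)(F)F`. Two bonds form, C3-C1 and C2-C8. C7-C5 rises to a double bond. C5-C2 drops to a single bond, and so does C3-C7. C1-C8 drops from a triple to a double bond. C2 and C3 become bridgeheads. One bridge is the lactone, one holds C5 and C7, and one holds C1 and C8.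

Now I sort the members by what stands on C8. The varied group sits directly on a reacting atom in all of them. The chloro and methoxy members put chlorine and oxygen on C8. The trifluoromethyl and hydroxymethyl members put a carbon there. The hydrogen member carries hydrogen on both C1 and C8. The pyrone stays the same throughout.

What would someone predict from these structures alone? The forecaster reasoned that the phenyl group would raise the highest occupied orbital of the pyrone, so an electron-poor alkyne should pair best with it. The forecaster expected that the trifluoromethyl group would give the best orbital match and the lowest barrier. The forecaster argued that chlorine would lower both frontier orbitals of the alkyne (probably a mistake, since chlorine's lone pairs raise the highest occupied one) and that the chloro member should come next. The forecaster judged that the methoxy group would be mismatched at C2 and that its member should stand in the middle. The forecaster thought that hydroxymethyl would be a weak perturbation and that its member should sit just below the hydrogen member. The hydrogen member would then have the largest orbital gap and the highest barrier.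

How high is each climb? I need energies now. What follows is electronic energy at ωB97M-V/def2-TZVP on geometries from B3LYP-D3(BJ)/def2-SVP in the gas phase wherever nothing else is named, with each barrier counted from the separated molecules.

The blind forecast that the barriers would rise in the order the trifluoromethyl member, the chloro member, the methoxy member, the hydroxymethyl member and the hydrogen member does not hold: in rising order of the barrier in electronic energy above the separated molecules at ωB97M-V/def2-TZVP//B3LYP-D3(BJ)/def2-SVP in the gas phase: the trifluoromethyl member, 18.8 kcal/mol; the hydroxymethyl member, 21.4 kcal/mol, and the methoxy member, 21.8 kcal/mol, about the same; the hydrogen member, 23.1 kcal/mol, and the chloro member, 23.4 kcal/mol, about the same.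

Across the five I note a range of 4.6 kcal/mol between the lowest and the highest value of the barrier in electronic energy above the separated molecules at ωB97M-V/def2-TZVP//B3LYP-D3(BJ)/def2-SVP in the gas phase in the series. Beside it stands a range of 4.9 kcal/mol between the lowest and the highest value of the barrier in electronic energy above the separated molecules at B3LYP-D3(BJ)/def2-SVP in the gas phase in the series.

I commit to one quantity at a time, and the reaction energy comes now. In rising order of the reaction energy in electronic energy between the separate, relaxed molecules of the two sides at ωB97M-V/def2-TZVP//B3LYP-D3(BJ)/def2-SVP in the gas phase: the methoxy member, -49.7 kcal/mol; the trifluoromethyl member, -46.6 kcal/mol, and the chloro member, -45.9 kcal/mol, about the same; the hydroxymethyl member, -41.8 kcal/mol; the hydrogen member, -40.1 kcal/mol.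

Does the reaction energy go along with the barrier here?

Among the five members, in five of the seven pairs that differ in both, the lower barrier in electronic energy above the separated molecules at ωB97M-V/def2-TZVP//B3LYP-D3(BJ)/def2-SVP in the gas phase goes with the lower reaction energy between the separate, relaxed molecules of the two sides, in the other two with the higher: the two do not go one way together; in one further pair the barrier differs though the reaction energy does not.

I turn to the transition state itself. The bond orders are of Wiberg's kind, in the IAO basis, at B3LYP-D3(BJ)/def2-SVP. The transition state is early in all five members.

I take the members one at a time, beginning with the trifluoromethyl group on C8. C3-C1 stands at 33% of its change in bond order at the transition state of the trifluoromethyl member, and C2-C8 stands at 30% of its change in bond order. Its two forming bonds average out this way: the two forming bonds have made 32% of their change in bond order on average. For evenness I read a synchronicity of 0.94 at the transition state of the trifluoromethyl member.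

Chlorine on C8 is my next stop. At the transition state of the chloro member, C3-C1 and C2-C8 are about equally far along, with a synchronicity of 0.97 at the transition state of the chloro member.

Then I look at the plain alkyne. At the transition state of the hydrogen member, C2-C8 and C3-C1 are about equally far along. Its evenness comes out as a synchronicity of 1.00 at the transition state of the hydrogen member. The two forming bonds have made 34% of their change in bond order on average at the transition state of the hydrogen member.

The oxygen on C8 is next. At the transition state of the methoxy member, C2-C8 and C3-C1 are about equally far along, and beside that stands a synchronicity of 0.97 at the transition state of the methoxy member.

One member remains, with its carbon on C8 and the hydroxyl group one atom out. C3-C1 and C2-C8 are about equally far along at the transition state of the hydroxymethyl member. The two forming bonds have made 34% of their change in bond order on average at the transition state of the hydroxymethyl member, and I record a synchronicity of 0.95 at the transition state of the hydroxymethyl member.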